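The question is what barrier two kinds of calculation give for the step below, where this step stands among its class, and what is to be allowed for on a next step of that class. As drawn, the reactant `C[C:5](=O)[N:2](O)[CH:3]=O` has at its centre a nitrogen, N2, which carries three groups: a hydroxyl group, an acetyl group joined through C5 and a formyl group joined through C3. The whole reaction is `C[C:5](=O)[N:2](O)[CH:3]=O>>C[CH:5]=O.O=[C:3]=[N:2]O`. What is called its class here: steps of two public data sets, computed anew, whose bonds form, break and change in order between the same elements and in the same pattern as this one's.

Four atoms react. C5 is a carbonyl carbon that bears a methyl group and a doubly bonded oxygen beside its link to N2. C3 is a carbonyl carbon as well, and its substituents are a doubly bonded oxygen, H3 and N2. H3 is the formyl hydrogen, the one hydrogen on either carbonyl carbon. N2 carries no hydrogen, and its hydroxyl group stays on it through the step. Neither carbonyl oxygen is part of a bond that changes, and the methyl group on C5 keeps all its bonds. The reactant is one uncharged open-chain molecule, and the step splits it into two molecules.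

The N2-C5 bond breaks, which parts the acetyl carbon from the nitrogen. The C3-H3 bond breaks and the C5-H3 bond forms, so H3 passes from the formyl carbon to the acetyl carbon. N2-C3 rises to a double bond. At the saddle point, C5, N2, C3 and H3 form a ring of four atoms. One product is acetaldehyde, `C[CH:5]=O`, whose C5 now bears the former H3 in place of N2. The other is `O=[C:3]=[N:2]O`, an isocyanate with the hydroxyl group on N2, whose C3 bears two double bonds, one to oxygen and one to N2, and carries no hydrogen.

Both barriers are electronic energies in the gas phase, counted from the minimum at the reactant end of the path, on geometries from B3LYP-D3(BJ)/def2-SVP. The barrier of this step: 73.7 kcal/mol at B3LYP/def2-SVP; 73.7 kcal/mol at B3LYP-D3(BJ)/def2-SVP; the move, 0.0 kcal/mol. For that change the class's median is -0.3 kcal/mol over 86 steps computed alike; eight of ten lie between -0.7 kcal/mol and +0.2 kcal/mol; this step lies inside that span. The class's median move, -0.3 kcal/mol, is small: what counts on a next step of this class computed alike is the allowance: the barrier at B3LYP/def2-SVP with the median added came within 0.5 kcal/mol of the barrier at B3LYP-D3(BJ)/def2-SVP in eight of ten or more of these steps. For this step the sum is 73.4 kcal/mol and the barrier at B3LYP-D3(BJ)/def2-SVP 73.7 kcal/mol: 0.3 kcal/mol apart, within the allowance; with nothing added the two barriers lie 0.0 kcal/mol apart; this step is one of the 86 steps counted.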